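`CO/[CH:8]=[CH:6]/[CH:2]=[CH:4]/C.C[CH:7]=[O:5]>>CO[C@H:8]1[CH:6]=[CH:2][C@@H:4](C)[O:5][C@H:7]1C`

`C/[CH:4]=[CH:2]/[CH:6]=[CH:8]/C#N.C[CH:7]=[O:5]>>C[C@@H:4]1[CH:2]=[CH:6][C@H:8](C#N)[C@H:7](C)[O:5]1`

One class holds both reactions shown: taken from left to right as drawn, either one is a hetero-Diels-Alder reaction of a diene with a heterodienophile.

One group is changed between the two structures: the methoxy member has a methoxy group on C8, and the cyano member has a cyano group on that same carbon. The rest of the account serves the methoxy member and the cyano member alike. The left-hand side holds two separate molecules. One is a diene, an open chain of four carbons, C8, C6, C2 and C4, with double bonds C8-C6 and C2-C4, the changed group on C8 and a methyl group on C4. The other is acetaldehyde, with its carbon-oxygen double bond C7-O5 and a methyl group on C7. The right-hand side holds one molecule, a six-membered ring of C8, C6, C2, C4, O5 and C7. It has two bonds that the left-hand side lacks: C8-C7 and C4-O5. The double bonds C8-C6, C2-C4 and C7-O5 are gone, and each of these atom pairs is joined by a single bond on the right-hand side. C6-C2, single on the left-hand side, is a double bond on the right-hand side. On the left-hand side the changed group stands directly on C8, an atom whose bonds change, at the end of the chain. On the right-hand side it stands on the ring atom C8, which carries the new bond C8-C7.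

The same structures, those optimised in the gas phase, are used in both media; one definition serves both members: right-hand side less left-hand side, taken between the separate, relaxed molecules of the two sides; a difference of 1.0 kcal/mol or less is too close to call; above that, the lower reaction energy is the more negative or less positive one; the four reaction energies are electronic energies, computed at B3LYP-D3(BJ)/def2-SVP.

In the gas phase, -19.0 kcal/mol is computed as the reaction energy of the methoxy member, -20.8 kcal/mol as that of the cyano member, so that the cyano member lies 1.8 kcal/mol lower.

Taken in a conductor-like polarizable continuum model of acetonitrile, the reaction energy is -16.6 kcal/mol in the methoxy member's case and -17.9 kcal/mol in the cyano member's; the cyano member's reaction energy is the lower of the two, by 1.3 kcal/mol.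

Run the cyano member's reaction forwards and the methoxy member's backwards, on paper: the energy of that exchange is the cyano member's reaction energy less the methoxy member's.

From the gas phase to the conductor-like model of acetonitrile, +2.4 kcal/mol is the shift of the methoxy member's reaction energy and +2.9 kcal/mol that of the cyano member's; the difference between the two changes by 0.5 kcal/mol, from -1.8 kcal/mol to -1.3 kcal/mol.

In this class, where 479 pairs of 470 reactions are counted, a pair's difference changes by a median of 0.6 kcal/mol, against 2.1 kcal/mol for a reaction energy alone, both as sizes; in eight pairs out of ten the change is 1.3 kcal/mol or less; a lower member can be named in the gas phase in 337 pairs: in the conductor-like model of acetonitrile the same member is lower in 318, the other in 1, and the call is too close in 18; this pair was itself counted.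

On a further pair from this class, the difference in the gas phase serves as the estimate in the conductor-like model of acetonitrile, to within 1.3 kcal/mol eight times out of ten; the lower member stays the lower in 318 of 337 pairs that can be ranked; single reaction energies are shifted at least twice as much, 2.1 kcal/mol against 0.6 kcal/mol in the median; what is measured is the change of medium, not the error of the continuum model.

This pair's own difference changes by 0.5 kcal/mol between the two settings, within the rule's 1.3 kcal/mol; in the gas phase as in the conductor-like model of acetonitrile, the lower reaction energy belongs to the cyano member.

How often such an estimate holds was counted on some computed cases of the class; for further cases it may hold less often.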